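In `CC(=O)[N-:5]/[N+:3](C)=[N:2]/C.C/[CH:6]=[CH:8]/[N+](=O)[O-]>>CC(=O)[N:5]1[N:3](C)[N:2](C)[C@@H:8]([N+](=O)[O-])[C@@H:6]1C`, an acetyl group sits on N5, methyl groups sit on N3 and N2, a nitro group sits on C8 and a methyl group sits on C6. N5 carries the formal negative charge and N3 the formal positive one, within a nitrogen chain that runs from N5 through N3 to N2. N2-C8 and N5-C6 form as new bonds, and C8-C6 and N2-N3 each drop to a single bond. The product `CC(=O)N1[C@@H](C)[C@H]([N+](=O)[O-])N(C)N1C` is a five-membered ring of three nitrogen atoms and two carbon atoms. The step drawn here, read from left to right, is a 1,3-dipolar cycloaddition of an azimine to an alkene.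

From these structures alone, the forecaster reasoned that the azimine would be a reactive dipole. It thought that the acetyl group on N5 would temper that reactivity and that the nitro group would make the alkene a very good acceptor. The forecaster expected the step to release energy, with two new carbon-nitrogen single bonds in place of two pi bonds and a neutral ring in place of a charge-separated dipole. It also argued that the two nitrogen-nitrogen single bonds of the ring, the lost conjugation of the alkene and the eclipsing substituents would keep the gain smaller than in carbon-rich cases.

For the numbers that follow, unless something else is named, an energy here is an electronic energy at ωB97M-V/def2-TZVP on geometries from B3LYP-D3(BJ)/def2-SVP in the gas phase, and a barrier is counted from the separated molecules. The calculation places the saddle point at a barrier of 1.6 kcal/mol in electronic energy above the separated molecules at ωB97M-V/def2-TZVP//B3LYP-D3(BJ)/def2-SVP in the gas phase. On the height of this saddle point, the blind forecast of 14.0 kcal/mol for the barrier in electronic energy above the separated molecules at ωB97M-V/def2-TZVP//B3LYP-D3(BJ)/def2-SVP in the gas phase lies 12.4 kcal/mol over the calculated value. The same saddle point also carries a barrier of 11.9 kcal/mol in electronic energy above the complex of the two partners at ωB97M-V/def2-TZVP//B3LYP-D3(BJ)/def2-SVP in the gas phase.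

The next kind of energy gives a barrier of 3.6 kcal/mol in electronic energy with zero-point energy above the separated molecules at ωB97M-V/def2-TZVP//B3LYP-D3(BJ)/def2-SVP in the gas phase. Beyond it stands a barrier of 2.7 kcal/mol in enthalpy above the separated molecules at ωB97M-V/def2-TZVP//B3LYP-D3(BJ)/def2-SVP in the gas phase. The step from there to entropy-bearing quantities brings a barrier of 18.3 kcal/mol in free energy (harmonic, 1 atm) above the separated molecules at ωB97M-V/def2-TZVP//B3LYP-D3(BJ)/def2-SVP in the gas phase. The treatment of low modes after Grimme places each vibration's entropy between that of a harmonic oscillator and that of a free rotor, the closer to the rotor the softer the vibration, while zero-point energy and enthalpy stay harmonic. That treatment yields a barrier of 18.2 kcal/mol in free energy (low modes after Grimme, 1 atm) above the separated molecules at ωB97M-V/def2-TZVP//B3LYP-D3(BJ)/def2-SVP in the gas phase. A change of standard state brings a barrier of 16.4 kcal/mol in free energy (harmonic, 1 M) above the separated molecules at ωB97M-V/def2-TZVP//B3LYP-D3(BJ)/def2-SVP in the gas phase, and the low-mode counterpart is a barrier of 16.3 kcal/mol in free energy (low modes after Grimme, 1 M) above the separated molecules at ωB97M-V/def2-TZVP//B3LYP-D3(BJ)/def2-SVP in the gas phase.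

The step leads to a -49.0 kcal/mol reaction energy in electronic energy between the separate, relaxed molecules of the two sides at ωB97M-V/def2-TZVP//B3LYP-D3(BJ)/def2-SVP in the gas phase. The blind forecast of -28.0 kcal/mol for the reaction energy in electronic energy between the separate, relaxed molecules of the two sides at ωB97M-V/def2-TZVP//B3LYP-D3(BJ)/def2-SVP in the gas phase lies 21.0 kcal/mol over the calculated value. The path itself has a -30.1 kcal/mol reaction energy in electronic energy between the minima at the two ends of the path at ωB97M-V/def2-TZVP//B3LYP-D3(BJ)/def2-SVP in the gas phase. The path also carries a -25.4 kcal/mol reaction energy in electronic energy between the minima at the two ends of the path at B3LYP-D3(BJ)/def2-SVP in the gas phase.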